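On seeing `C=[C:8](C[CH:2]=[C:7]=N)[O:4]C` next to `[H]/N=[C:7](\[O:4]C)[CH:2]1C[C:8]1=C`, the forecaster thought of a methoxy group that changes its carbon. The forecaster pictured a push and a pull inside one molecule. It reasoned that the lone pair on O4 would attack C7, and that this would put negative character on C2 and positive character on C8. The forecaster argued that C2 would then attack C8 and give the three-membered ring. It thought that the methyl group on O4 would keep the oxygen a good donor, that the exocyclic methylene on C8 would steady the positive charge (a mistake, since a cation at C8 would be vinylic, with its empty orbital at right angles to the π bond), and that the nitrogen would take up what is pushed onto C2.

Against these presumed helps the forecaster expected a price for building a small ring and for bending the reacting atoms into place. It reasoned that turning the cumulated unit into an imidate would pay back part of that price, and it expected a barrier of ordinary height for a rearrangement of this kind. For the geometry, the forecaster expected the carbon-oxygen bond at C8 to be considerably stretched and the new one at C7 to be still long. The forecaster judged making and breaking to be balanced, so it expected a central transition state.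

Let us write on the board what the drawings alone tell us. In the reactant O4 carries a methyl group and is bonded to C8, which also bears the methylene group; one saturated carbon separates C8 from C2, and C2 is doubly bonded to C7. In the product C8-C2 forms, which gives a ring of three carbons, O4-C7 forms, and C8-O4 breaks. The four reacting atoms C8, C2, C7 and O4 make a ring of four at the saddle point.

Now the geometry. For the saddle point the calculation gives C8-C2 at 2.10 Å and O4-C7 at 1.48 Å and C8-O4 at 1.93 Å at the transition state. We want bond orders beside these lengths, and here by bond order is meant the Wiberg bond order in the IAO basis, by charge the IAO charge, at B3LYP-D3(BJ)/def2-SVP on the data set's geometries. The calculation gives a bond order of 0.37 for C8-C2 at the transition state, a bond order of 0.80 for O4-C7 and a bond order of 0.35 for C8-O4. The bond between C2 and C7 shows a bond order of 1.28 for C2-C7. On how far each has come: C8-C2 has made 38% of its change in bond order, and O4-C7 has made 77% of its change in bond order. For the breaking bond, C8-O4 has made 66% of its change in bond order. On the two bonds at C8: at the transition state, C8-C2 is less advanced than C8-O4. Over all of them, the three forming and breaking bonds have made 60% of their change in bond order on average at the transition state. The charges the calculation gives are a charge of 0.19 e on C8, a charge of -0.31 e on O4 and a charge of 0.30 e on C7. Beside these stands a charge of -0.30 e on C2.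

Next we ask how high the saddle point lies. A word on convention: energies are given in electronic energy at B3LYP-D3/TZVP in the gas phase, unless something else is named, and a barrier is counted from the reactant as the data set optimised it on its own. The saddle point and the energies, at B3LYP-D3/TZVP, come from the RGD1 data set, which assigned the saddle point to this reaction with a trained classifier and reports no path followed from it at a DFT level; ours, on the data set's geometries, are the bond orders and charges, at B3LYP-D3(BJ)/def2-SVP. The calculation gives a 69.0 kcal/mol barrier in electronic energy at B3LYP-D3/TZVP in the gas phase (above the reactant as the data set optimised it on its own). Between the two sides it gives a reaction energy of 2.0 kcal/mol in electronic energy at B3LYP-D3/TZVP in the gas phase (between the molecules of the two sides, each as the data set optimised it on its own). For the way back it gives a reverse barrier of 67.0 kcal/mol in electronic energy at B3LYP-D3/TZVP in the gas phase (above the product as the data set optimised it on its own).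

Now we go through the items one at a time. On the breaking bond: the blind forecast of 1.95 Å for C8-O4 at the transition state came out 0.02 Å too long, which counts as a hit. On the new bond to oxygen: the forecast of 2.05 Å for O4-C7 came out 0.57 Å too long. On the position of the saddle point: the blind forecast that the transition state would be central does not hold: the transition state is late. On the height: the blind forecast of 33.0 kcal/mol for the barrier in electronic energy at B3LYP-D3/TZVP in the gas phase (above the reactant as the data set optimised it on its own) came out 36.0 kcal/mol too low.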